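The reaction as drawn is `[CH3:7][OH:3].C/[N:5]=[CH:2]/CC1CCC1>>[CH2:7]=[O:3].C[NH:5][CH2:2]CC1CCC1`. At the imine, N5 carries a methyl group and is doubly bonded to C2, which carries one hydrogen and a methylene group leading to a cyclobutane ring. In methanol, C7 carries three hydrogens, H7 among them, and is singly bonded to O3, which carries H3. All four species are drawn neutral. As drawn, from left to right, this step is an uncatalysed transfer of two hydrogens from an alcohol to an imine. H7 passes from carbon to carbon, C7 to C2, and H3 passes from oxygen to nitrogen, O3 to N5. The two hydrogens leave adjacent atoms of methanol and arrive at adjacent atoms of the imine. H7-C7 and O3-H3 break, while H7-C2 and H3-N5 form. C7-O3 rises to a double bond, giving formaldehyde. C2-N5 drops to a single bond, giving a secondary amine in which N5 now bears the former H3 beside its methyl group and C2 bears the former H7 beside its original hydrogen. Electronic energies in the gas phase, barriers from the separated molecules; both levels on geometries from B3LYP-D3(BJ)/def2-SVP. At B3LYP-D3(BJ)/def2-SVP this step's barrier is 18.9 kcal/mol, at ωB97M-V/def2-TZVP 29.6 kcal/mol: a move by +10.7 kcal/mol. For that change the class's median is +10.8 kcal/mol over 92 steps computed alike; eight of ten lie between +10.2 kcal/mol and +11.9 kcal/mol; this step lies inside that span. An estimate for a next step of the class computed alike: its barrier at B3LYP-D3(BJ)/def2-SVP and the class's median on top, 1.1 kcal/mol either way, for the barrier at ωB97M-V/def2-TZVP; eight of ten or more of the counted steps bear that out. For this step the sum of 18.9 kcal/mol and the median is 29.7 kcal/mol; the barrier at ωB97M-V/def2-TZVP is 29.6 kcal/mol, 0.1 kcal/mol away, within the allowance; without the median the distance is 10.7 kcal/mol. This step belongs to the 92 steps counted.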